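The hydroxymethyl member as drawn: `C[C:6](CO)=[CH2:1].N#Cc1cccc([C:5](=[O:4])[O:3][OH:7])c1>>C[C@@:6]1(CO)[CH2:1][O:7]1.N#Cc1cccc([C:5]([OH:4])=[O:3])c1`. The methyl member as drawn: `C[C:6](C)=[CH2:1].N#Cc1cccc([C:5](=[O:4])[O:3][OH:7])c1>>C[C:6]1(C)[CH2:1][O:7]1.N#Cc1cccc([C:5]([OH:4])=[O:3])c1`. As drawn, from left to right, either reaction is an epoxidation of an alkene by a peracid (the Prilezhaev reaction).

The oxidant is the same in both: a peroxybenzoic acid whose benzene ring has a cyano group meta to the peracid group. In that peracid group, C5 is double-bonded to O4 and single-bonded to O3, and the chain continues through O7 to H7. The reacting end of the alkene is also the same in both: a terminal methylene carbon, C1, double-bonded to C6, with C6 carrying a methyl group. The bond changes are shared too. C1-O7 and C6-O7 form. O7-O3 breaks. O7-H7 breaks and H7-O4 forms. C1-C6 drops to a single bond, C5-O4 drops to a single bond, and O3-C5 rises to a double bond.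

The one change is the second group on C6. The hydroxymethyl member has a hydroxymethyl group there, the methyl member a second methyl group. Either way, the group sits directly on C6, an atom that gains a bond to O7. The hydroxyl oxygen of the hydroxymethyl group stands one carbon away from C6.

Each alkene gives an epoxide, a three-membered ring of two carbons and one oxygen. The hydroxymethyl member's epoxide has a stereocentre at C6, drawn as one enantiomer; the methyl member's has two methyl groups there. The other product in both is meta-cyanobenzoic acid, with the former H7 on O4.

Both members' barriers are counted from the separated molecules; the barriers are given in electronic energy, in the gas phase; gaps of 1.0 kcal/mol or less are left uncalled; the energies at both levels rest on the geometries optimised at B3LYP-D3(BJ)/def2-SVP. For the hydroxymethyl member the barrier at B3LYP-D3(BJ)/def2-SVP is 4.7 kcal/mol, for the methyl member it is 8.1 kcal/mol; between the two lies a gap of 3.4 kcal/mol, the hydroxymethyl member being the lower. The hydroxymethyl member's barrier stands at 7.5 kcal/mol and the methyl member's at 9.2 kcal/mol at B3LYP-D3(BJ)/def2-TZVP; the gap is 1.7 kcal/mol, and the lower barrier is the hydroxymethyl member's. With the change of level the hydroxymethyl member's barrier moves by +2.8 kcal/mol and the methyl member's by +1.1 kcal/mol; taken as the methyl member's barrier less the hydroxymethyl member's, the gap is +3.4 kcal/mol at B3LYP-D3(BJ)/def2-SVP and +1.7 kcal/mol at B3LYP-D3(BJ)/def2-TZVP, a move of 1.7 kcal/mol. For the 551 pairs counted in this class, which 404 reactions make up, the sizes of the moves have these medians: 1.8 kcal/mol for a barrier, 0.5 kcal/mol for a gap; for eight of ten gaps the move is 1.0 kcal/mol or less; counted over the 390 pairs whose gap is called at B3LYP-D3(BJ)/def2-SVP: the same order at B3LYP-D3(BJ)/def2-TZVP in 355, the other order in none, too close to call in 35; the count takes in this pair too. With a further pair of the class in view, the gap at B3LYP-D3(BJ)/def2-TZVP is usually found within 1.0 kcal/mol of the gap at B3LYP-D3(BJ)/def2-SVP; a barrier by itself moves by 1.8 kcal/mol in the median, at least twice as far as a gap (0.5 kcal/mol); how true either level is lies outside these numbers. This pair's gap moves by 1.7 kcal/mol, beyond the allowance of 1.0 kcal/mol; the hydroxymethyl member has the lower barrier at B3LYP-D3(BJ)/def2-SVP and at B3LYP-D3(BJ)/def2-TZVP alike: the order holds.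

How often such an estimate holds was counted on some computed cases of the class; for further cases it may hold less often.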